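What has to happen to the bonds in `Fc1ccc([C@@H:2]([CH:9]=[CH2:3])[O:5][C:8](C(F)(F)F)=[NH:1])cc1>>Fc1ccc(/[CH:2]=[CH:9]\[CH2:3][NH:1][C:8](C(F)(F)F)=[O:5])cc1`, and how far does its barrier depend on the kind of calculation?

One bond has to be made, N1-C3, and one has to be broken, O5-C2. As drawn, from left to right, this step is a [3,3]-sigmatropic rearrangement of an allylic imidate to an amide (the Overman type).

Let us go through the reactant patiently. C2 is a stereocentre carrying one hydrogen, a benzene ring with a fluorine para to C2, the oxygen O5 and the alkene carbon C9. C9 bears one hydrogen and is double-bonded to C3, a methylene end. O5 links C2 to C8. C8 carries a trifluoromethyl group and is double-bonded to N1, and N1 bears one hydrogen. The chain of reacting atoms therefore runs N1, C8, O5, C2, C9, C3, and its two ends are the atoms that join.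

Now the changes. N1-C3 forms and O5-C2 breaks. N1-C8 drops to a single bond, and so does C9-C3. C8-O5 rises to a double bond, and so does C2-C9. At the saddle point these six reacting atoms form a ring, and its shape is a chair. The benzene ring and the trifluoromethyl group keep all their bonds as drawn.

In the product, C8 bears a carbonyl oxygen, O5, along with N1 and the trifluoromethyl group. N1 now bears C3 and its one hydrogen. C2 is an alkene carbon joined to C9 by the new double bond, with the benzene ring and C3 drawn cis across it.

The geometries come from B3LYP-D3(BJ)/def2-SVP; the barriers, electronic energies in the gas phase, count from the reactant at its lowest located minimum. At B3LYP/def2-SVP this step's barrier is 33.6 kcal/mol, at B3LYP-D3(BJ)/def2-SVP 28.9 kcal/mol: a move by -4.7 kcal/mol. The class's own record, 85 steps computed alike: a median move of -3.4 kcal/mol, eight of ten from -5.6 kcal/mol to -2.1 kcal/mol: this step lies inside that span. Add the class's median to a barrier at B3LYP/def2-SVP: in eight of ten or more of these steps the sum lay within 2.2 kcal/mol of the barrier at B3LYP-D3(BJ)/def2-SVP; on a next step of the class allow for as much. On this step itself 33.6 kcal/mol with the median added gives 30.2 kcal/mol, 1.3 kcal/mol from the 28.9 kcal/mol at B3LYP-D3(BJ)/def2-SVP: within that allowance.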